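What is the barrier of the step `C/[CH:8]=[N+:3](/C)[O-:1].CC(=O)OCC[C:4]#[CH:9]>>CC(=O)OCC[C:4]1=[CH:9][O:1][N:3](C)[C@H:8]1C`, and how does its value depend on the kind of energy and on the starting point of the count? On the nitrone, C8 carries a methyl group and one hydrogen, N3 carries a methyl group and the positive formal charge, and O1 carries the negative formal charge. On the alkyne, C9 is the terminal carbon with its hydrogen, and C4 carries a chain of two methylene groups that ends in the ester group. The new bonds C8-C4 and O1-C9 close a ring of five atoms, C8-N3 drops to a single bond, and C4-C9 drops from a triple to a double bond. As drawn, from left to right, this step is a 1,3-dipolar cycloaddition of a nitrone to an alkyne.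

The forecaster judged the alkyne unactivated. It reasoned that the ester group stood too remote to act on the triple bond. The forecaster reasoned that the saddle point would lie above that of the matching alkene because the alkyne would distort less favourably. The forecaster reasoned that the new sigma bonds would outweigh the lost pi bonds. It expected extra release from the weak alkyne pi bonds and from the ring double bond beside the ring oxygen. It judged the cost of the ring to be small.

Unless the sentence names something else, read every energy as electronic energy at ωB97M-V/def2-TZVP on geometries from B3LYP-D3(BJ)/def2-SVP in the gas phase and every barrier as measured from the separated molecules. The calculation places the step at a barrier of 14.8 kcal/mol above the separated molecules, in electronic energy at ωB97M-V/def2-TZVP//B3LYP-D3(BJ)/def2-SVP in the gas phase. The blind forecast of 18.0 kcal/mol for the barrier in electronic energy above the separated molecules at ωB97M-V/def2-TZVP//B3LYP-D3(BJ)/def2-SVP in the gas phase came out 3.2 kcal/mol too high.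

The next kind of energy brings a barrier of 16.5 kcal/mol above the separated molecules, in electronic energy with zero-point energy at ωB97M-V/def2-TZVP//B3LYP-D3(BJ)/def2-SVP in the gas phase. Enthalpy comes next, with a barrier of 15.7 kcal/mol above the separated molecules, in enthalpy at ωB97M-V/def2-TZVP//B3LYP-D3(BJ)/def2-SVP in the gas phase. The free-energy count arrives at a barrier of 29.8 kcal/mol above the separated molecules, in free energy (harmonic, 1 atm) at ωB97M-V/def2-TZVP//B3LYP-D3(BJ)/def2-SVP in the gas phase.

The treatment of low modes after Grimme gives each vibration an entropy between that of a harmonic oscillator and that of a free rotor, closer to the rotor the softer the vibration, while zero-point energy and enthalpy stay harmonic. That treatment yields a barrier of 30.5 kcal/mol above the separated molecules, in free energy (low modes after Grimme, 1 atm) at ωB97M-V/def2-TZVP//B3LYP-D3(BJ)/def2-SVP in the gas phase. A change of standard state then gives a barrier of 28.6 kcal/mol above the separated molecules, in free energy (low modes after Grimme, 1 M) at ωB97M-V/def2-TZVP//B3LYP-D3(BJ)/def2-SVP in the gas phase. Its harmonic counterpart stands at a barrier of 27.9 kcal/mol above the separated molecules, in free energy (harmonic, 1 M) at ωB97M-V/def2-TZVP//B3LYP-D3(BJ)/def2-SVP in the gas phase.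

So far every count began at the separated molecules. The two partners also form a complex at the reactant end of the path, and from that minimum the calculation finds a barrier of 22.0 kcal/mol above the complex of the two partners, in electronic energy at ωB97M-V/def2-TZVP//B3LYP-D3(BJ)/def2-SVP in the gas phase. The same complex as zero, with low modes treated after Grimme, gives a barrier of 24.2 kcal/mol above the complex of the two partners, in free energy (low modes after Grimme, 1 M) at ωB97M-V/def2-TZVP//B3LYP-D3(BJ)/def2-SVP in the gas phase.

The path ends with a reaction energy of -39.8 kcal/mol between the minima at the two ends of the path, in electronic energy at ωB97M-V/def2-TZVP//B3LYP-D3(BJ)/def2-SVP in the gas phase. The geometry level gives a reaction energy of -38.5 kcal/mol between the minima at the two ends of the path, in electronic energy at B3LYP-D3(BJ)/def2-SVP in the gas phase. The step has a reaction energy of -47.0 kcal/mol between the separate, relaxed molecules of the two sides, in electronic energy at ωB97M-V/def2-TZVP//B3LYP-D3(BJ)/def2-SVP in the gas phase. The blind forecast of -38.0 kcal/mol for the reaction energy in electronic energy between the separate, relaxed molecules of the two sides at ωB97M-V/def2-TZVP//B3LYP-D3(BJ)/def2-SVP in the gas phase came out 9.0 kcal/mol too high.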